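`CCOC(=O)[C:4]1=[CH:1][C:9](C)(C)[S:8][CH:5]=[CH:6]1`

An ethyl ester group sits on C4 and two methyl groups sit on C9 in the reaction `CCOC(=O)[C:4]1=[CH:1][C:9](C)(C)[S:8][CH:5]=[CH:6]1>>CCOC(=O)/[C:4]([CH:1]=[C:9](C)C)=[CH:6]/[CH:5]=[S:8]`. The step drawn here, read from left to right, is a six-electron ring opening of a 2H-thiopyran, in which the bond from sulfur to the saturated ring carbon breaks, to an open-chain thiocarbonyl compound with a cis middle double bond. The reactant is a six-membered ring of one sulfur atom and five carbon atoms, running S8, C5, C6, C4, C1, C9 and back to S8. C9 is the saturated ring carbon and carries no hydrogen, whereas C1, C5 and C6 each bear one hydrogen. The ring has two carbon-carbon double bonds, C1 to C4 and C5 to C6, joined through the single bond C4-C6. S8-C9 breaks, and the ring is lost. S8-C5 rises to a double bond, which leaves sulfur as a terminal thiocarbonyl atom bonded to C5 alone. C9-C1 rises to a double bond, so C9 now stands at the end of a dimethyl-substituted alkene arm on C4. C4-C6 rises to a double bond, while C1-C4 and C6-C5 each drop to a single bond. The geometries come from B3LYP-D3(BJ)/def2-SVP; the barriers, electronic energies in the gas phase, count from the reactant at its lowest located minimum. This step's barrier reads 23.7 kcal/mol at B3LYP-D3(BJ)/def2-SVP and 32.3 kcal/mol at ωB97M-V/def2-TZVP, a move by +8.6 kcal/mol. The median move among 290 steps of its class computed alike is +8.0 kcal/mol; between +7.2 kcal/mol and +8.5 kcal/mol fall eight of ten moves: this step lies over the upper end of that span. Take what B3LYP-D3(BJ)/def2-SVP gives for the barrier of a next step computed alike, add the class's median, and the result estimates the ωB97M-V/def2-TZVP barrier within an allowance of 0.8 kcal/mol: in the class itself that held for eight of ten or more of the steps. Left as they are, this step's two barriers are 8.6 kcal/mol apart; the sum comes to 31.7 kcal/mol with the median, 0.6 kcal/mol away: within the allowance; the allowance is the longer of the span's two sides from the median, so a step beyond the end nearer the median can still lie within the allowance. This step is one of the 290 steps counted.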